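Question: how does the formyl hydrogen of `NC=O` reach the vinyl group of `[H]/N=C1\OC1C=C` while the small ring opens, where on the path does the transition state lie, and how high is it?

Begin with the groups as drawn. In `[H]/N=[C:5]1\O[CH:6]1[CH:3]=[CH2:4]` three atoms make up the ring, namely C5, C6 and an oxygen. C5 carries an exocyclic imine nitrogen. C6 carries a hydrogen and the vinyl group made of C3 and C4, with C4 as the methylene end. In `N[CH:2]=O` the carbon C2 holds an amino group, a carbonyl oxygen and the hydrogen H2. The product `[H]/N=[C:5](\O/[CH:6]=[CH:3]\[CH3:4])[C:2](N)=O` is an open chain. Two bonds form: C5-C2 forms, and C4-H2 forms. Two bonds break: C2-H2 breaks, and C5-C6 breaks. Between them, C4-C3 drops to a single bond, and C6-C3 rises to a double bond. The reacting atoms form a ring of six atoms at the transition state.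

What would one expect from the structures alone? The forecaster reasoned that the formyl hydrogen is bound strongly and that the amide should be a reluctant giver of it. It reasoned that the methylene end of the vinyl group would be an unactivated place for the hydrogen to land. The forecaster thought that opening the small ring and gaining conjugation in the product should pay back part of this cost, and it guessed the barrier from that balance. On the sequence, the forecaster argued that H2 would have to start leaving C2 so that C2 could bond to C5. It expected C2-H2 to change before C4-H2, with the coupling of the two carbons and the ring opening expected afterwards. The forecaster concluded that the path would run in two stages through one transition state. It reasoned that the skeleton would still be rearranging once the hydrogen had crossed, so it expected a late transition state.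

Now the path itself, with two conventions stated beforehand. For the energies, the level is B3LYP-D3(BJ)/def2-SVP in the gas phase and the energies are given in electronic energy, unless something else is named; a barrier is counted from the complex of the two partners. For the bonds, bond orders are Wiberg bond orders in the IAO basis.

The place to look is the top of the path, where H2 stands between C2 and C4: at 40% of the stretch of the path in which the bonds change the electronic energy at B3LYP-D3(BJ)/def2-SVP in the gas phase is 68.3 kcal/mol above the complex of the two partners, with C5-C2 at 2.13 Å (bond order 0.32), C4-H2 at 1.31 Å (0.49), C2-H2 at 1.40 Å (0.39), C5-C6 at 1.66 Å (0.63). On the height: the blind forecast of 37.0 kcal/mol for the barrier in electronic energy above the complex of the two partners at B3LYP-D3(BJ)/def2-SVP in the gas phase came out 31.3 kcal/mol too low. The top of the path amounts to a barrier of 68.3 kcal/mol in electronic energy above the complex of the two partners at B3LYP-D3(BJ)/def2-SVP in the gas phase. Beside it stands a barrier of 75.2 kcal/mol in electronic energy above the complex of the two partners at ωB97M-V/def2-TZVP//B3LYP-D3(BJ)/def2-SVP in the gas phase. As to position, the blind forecast that the transition state would be late does not hold: judged by how far the bond changes have come, the transition state is central.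

What can be said on the sequence of the two bonds to H2? The forecast that C2-H2 would change before C4-H2 along the path has the numbers leaning its way: the bond orders at the top of the path put C2-H2 slightly ahead, though not by enough on every measure for a firm call. Regarding the shape of the whole path, the forecast that the path would run in two stages does not hold: along the path the bonds change in one stage.

What remains is the product end, where the distance between C5 and C6 and the new link from C5 to C2 deserve attention: at 99% of the stretch of the path in which the bonds change the electronic energy at B3LYP-D3(BJ)/def2-SVP in the gas phase is 1.7 kcal/mol above the complex of the two partners, with C5-C2 at 1.67 Å (bond order 0.83), C4-H2 at 1.09 Å (0.92), C2-H2 at 2.03 Å (0.02), C5-C6 at 2.08 Å (0.07).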